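`N[C:1](N)=[N:8]/[C:7](N)=[CH:6]/N`

Start with the bonds, class. One bond has to be made: C1-C6 forms. The bond C7-C6, drawn double in the open chain, drops to a single bond. The bond C7-N8, drawn single, rises to a double bond. The bond C1-N8, drawn double, drops to a single bond. Nothing breaks outright.

Here is the chain you are looking at, `N[C:1](N)=[N:8]/[C:7](N)=[CH:6]/N`, and here is what it turns into, `N[C:1]1(N)[N:8]=[C:7](N)[CH:6]1N`. Walk along it with me. C1 carries two amino groups and is joined to N8. N8 is joined to C7, which carries an amino group of its own. C7 is joined to C6, and C6 holds an amino group and a hydrogen. C1 and C6 are the two ends of a chain of four atoms, so joining them closes a ring. Which atoms take part at the saddle point? C1, N8, C7 and C6, and there the reacting atoms form a ring of four.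

Now for what you cannot read off a drawing. How high is the climb to that saddle point? And how does the answer move when the same structures are handed to another level of theory? Before any energy, you need the convention: unless something else is named, an energy here is an electronic energy at B3LYP-D3(BJ)/def2-SVP in the gas phase, and a barrier is counted from the minimum at the reactant end of the path.

For the climb, the calculation gives a 37.9 kcal/mol barrier in electronic energy above the minimum at the reactant end of the path at B3LYP-D3(BJ)/def2-SVP in the gas phase. Across the step, it gives a reaction energy of 18.0 kcal/mol in electronic energy between the minima at the two ends of the path at B3LYP-D3(BJ)/def2-SVP in the gas phase.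

What happens when you take the dispersion term away and keep everything else? The calculation then gives a 38.3 kcal/mol barrier in electronic energy above the minimum at the reactant end of the path at B3LYP/def2-SVP//B3LYP-D3(BJ)/def2-SVP in the gas phase. As for the size of that step, at B3LYP-D3(BJ)/def2-SVP, in electronic energy, the D3(BJ) dispersion term moves the barrier, counted from the minimum at the reactant end of the path, by 0.4 kcal/mol, which counts as about the same. For the energy across the step, this level gives a reaction energy of 18.5 kcal/mol in electronic energy between the minima at the two ends of the path at B3LYP/def2-SVP//B3LYP-D3(BJ)/def2-SVP in the gas phase.

Now turn to the third level of theory. For the climb, the calculation gives a 37.8 kcal/mol barrier in electronic energy above the minimum at the reactant end of the path at ωB97M-V/def2-TZVP//B3LYP-D3(BJ)/def2-SVP in the gas phase. Across the step, it gives a reaction energy of 12.0 kcal/mol in electronic energy between the minima at the two ends of the path at ωB97M-V/def2-TZVP//B3LYP-D3(BJ)/def2-SVP in the gas phase. And the barrier against the geometry's own level? The calculation finds that going from B3LYP-D3(BJ)/def2-SVP to ωB97M-V/def2-TZVP//B3LYP-D3(BJ)/def2-SVP, in electronic energy in the gas phase, moves the barrier, counted from the minimum at the reactant end of the path, by 0.1 kcal/mol, which counts as about the same.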